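A: The bonds to make and break can be read off the drawing: `C[C:3](=[CH2:6])/[CH:2]=[C:7](/c1ccccc1)[CH3:8]>>C[C:3]([CH3:6])=[CH:2][C:7](c1ccccc1)=[CH2:8]`. H8-C8 breaks and H8-C6 forms. As drawn, from left to right, this step is a [1,5]-sigmatropic hydrogen shift.

B: And the carbon skeleton between those two ends?

A: C8-C7 rises to a double bond and C3-C6 drops to a single bond. C2-C3 rises to a double bond and C7-C2 drops to a single bond. The hydrogen H8 passes from the methyl carbon C8 to the methylene end C6.

B: How high is the saddle point on that route, and what exactly do we call the barrier? Does the number stay put when the kind of energy changes?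

A: We begin in one setting: the setting, unless another is named: electronic energy, ωB97M-V/def2-TZVP//B3LYP-D3(BJ)/def2-SVP, the gas phase, with a barrier measured from the reactant at its lowest located minimum. The calculation finds a barrier of 36.8 kcal/mol above the reactant at its lowest located minimum, in electronic energy at ωB97M-V/def2-TZVP//B3LYP-D3(BJ)/def2-SVP in the gas phase.

B: What does zero-point energy do to that?

A: With it the step shows a barrier of 34.0 kcal/mol above the reactant at its lowest located minimum, in electronic energy with zero-point energy at ωB97M-V/def2-TZVP//B3LYP-D3(BJ)/def2-SVP in the gas phase. Enthalpy brings a barrier of 33.4 kcal/mol above the reactant at its lowest located minimum, in enthalpy at ωB97M-V/def2-TZVP//B3LYP-D3(BJ)/def2-SVP in the gas phase.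

B: And the free energy of activation?

A: The free energy of activation is the difference in Gibbs free energy between the saddle point and the reactant. The harmonic treatment gives a barrier of 34.8 kcal/mol above the reactant at its lowest located minimum, in free energy (harmonic, 1 atm) at ωB97M-V/def2-TZVP//B3LYP-D3(BJ)/def2-SVP in the gas phase. The other standard state comes with a barrier of 34.8 kcal/mol above the reactant at its lowest located minimum, in free energy (harmonic, 1 M) at ωB97M-V/def2-TZVP//B3LYP-D3(BJ)/def2-SVP in the gas phase.

B: And with the low modes treated separately?

A: That treatment gives a barrier of 34.5 kcal/mol above the reactant at its lowest located minimum, in free energy (low modes after Grimme, 1 atm) at ωB97M-V/def2-TZVP//B3LYP-D3(BJ)/def2-SVP in the gas phase. Its other standard state gives a barrier of 34.5 kcal/mol above the reactant at its lowest located minimum, in free energy (low modes after Grimme, 1 M) at ωB97M-V/def2-TZVP//B3LYP-D3(BJ)/def2-SVP in the gas phase.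

B: Now hold the geometries and change the level. What does each level give?

A: Side by side, the barrier in electronic energy above the reactant at its lowest located minimum in the gas phase, always with the saddle point and the minima on both sides as optimised at B3LYP-D3(BJ)/def2-SVP, comes to 32.2 kcal/mol at B3LYP-D3(BJ)/def2-SVP, 34.0 kcal/mol at B3LYP/6-31G(d), 30.5 kcal/mol at PBE0-D3(BJ)/def2-SVP, 31.6 kcal/mol at PBE0-D3(BJ)/def2-TZVP and 36.8 kcal/mol at ωB97M-V/def2-TZVP.

B: And each against the level of the geometries?

A: Start with one comparison: set against B3LYP-D3(BJ)/def2-SVP, B3LYP/6-31G(d)//B3LYP-D3(BJ)/def2-SVP raises the barrier, counted from the reactant at its lowest located minimum, by 1.8 kcal/mol; both barriers are in electronic energy in the gas phase. Next, set against B3LYP-D3(BJ)/def2-SVP, PBE0-D3(BJ)/def2-SVP//B3LYP-D3(BJ)/def2-SVP lowers the barrier, counted from the reactant at its lowest located minimum, by 1.7 kcal/mol; both barriers are in electronic energy in the gas phase. Last, set against B3LYP-D3(BJ)/def2-SVP, PBE0-D3(BJ)/def2-TZVP//B3LYP-D3(BJ)/def2-SVP moves the barrier, counted from the reactant at its lowest located minimum, by 0.6 kcal/mol: the two values count as about the same; both barriers are in electronic energy in the gas phase.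

B: Where does the step lead?

A: The step has a reaction energy of -1.0 kcal/mol between the minima at the two ends of the path, in electronic energy at ωB97M-V/def2-TZVP//B3LYP-D3(BJ)/def2-SVP in the gas phase. It also has a reaction energy of -0.8 kcal/mol between the minima at the two ends of the path, in electronic energy at B3LYP-D3(BJ)/def2-SVP in the gas phase.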